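`CC(=O)/[CH:3]=[N+:9](/C)[O-:4].N#CC[CH:8]=[CH2:1]>>CC(=O)[C@@H:3]1[N:9](C)[O:4][C@H:8](CC#N)[CH2:1]1`

`CC(=O)/[CH:3]=[N+:9](/C)[O-:4].CC(=O)O[CH:8]=[CH2:1]>>CC(=O)O[C@@H:8]1[O:4][N:9](C)[C@H:3](C(C)=O)[CH2:1]1`

Read from left to right, both reactions drawn here are of one class: each is a 1,3-dipolar cycloaddition of a nitrone to an alkene.

Both members share one nitrone and one set of bond changes. The nitrone carries an acetyl group on C3 and a methyl group on N9; C3-N9 is drawn as a double bond, with a formal positive charge on N9 and a formal negative charge on O4. Its partner in each member is an alkene with one substituent: C1 is the unsubstituted methylene end, and C8 is the carbon that bears the substituent. Two bonds form, C3-C1 and O4-C8. C3-N9 drops to a single bond, C1-C8 drops to a single bond, and the drawn product carries no formal charges. The reaction drawn first is the cyanomethyl member, and the one drawn second is the acetoxy member. The one group that is changed stands on C8, an atom that gains a bond. In the cyanomethyl member it is a methylene carrying a cyano group, joined to C8 through carbon. In the acetoxy member it is an acetyl group on an oxygen, joined to C8 through that oxygen. Each product is a saturated ring of five atoms, running C3, C1, C8, O4, N9, with the acetyl group on C3, the methyl group on N9 and the varied group on C8.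

No structure is optimised anew for either level: the geometries are those of B3LYP-D3(BJ)/def2-SVP; either member's barrier starts from the separated molecules; two barriers that lie 1.0 kcal/mol or less apart count as too close to call; all barriers here are electronic energies in the gas phase.

At B3LYP/def2-SVP, the cyanomethyl member has a barrier of 16.4 kcal/mol and the acetoxy member one of 15.2 kcal/mol: the two lie 1.2 kcal/mol apart, and the acetoxy member has the lower barrier.

At B3LYP-D3(BJ)/def2-SVP one finds a barrier of 8.1 kcal/mol for the cyanomethyl member and of 6.3 kcal/mol for the acetoxy member, a gap of 1.8 kcal/mol with the acetoxy member as the lower.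

From B3LYP/def2-SVP to B3LYP-D3(BJ)/def2-SVP the cyanomethyl member's barrier moves by -8.3 kcal/mol and the acetoxy member's by -8.9 kcal/mol: the gap (the acetoxy member's barrier less the cyanomethyl member's) goes from -1.2 kcal/mol to -1.8 kcal/mol and so moves by 0.6 kcal/mol.

Across 161 counted pairs of 208 reactions in this class, 8.5 kcal/mol is the median size of a barrier's move and 0.6 kcal/mol that of a gap's; eight of ten gaps move by 1.1 kcal/mol or less; where the gap is called at B3LYP/def2-SVP, in 95 pairs, the order holds at B3LYP-D3(BJ)/def2-SVP in 84, turns in none and is too close to call in 11; this pair is among those counted.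

With a further pair of the class in view, take the gap at B3LYP/def2-SVP as the estimate of the gap at B3LYP-D3(BJ)/def2-SVP, usually to within 1.1 kcal/mol; against a gap's 0.6 kcal/mol, a barrier's own median move is 8.5 kcal/mol: twice as much or more; none of these numbers says how accurate either level is.

The gap of this pair moves by 0.6 kcal/mol, which lies within the 1.1 kcal/mol of eight in ten; the acetoxy member has the lower barrier at B3LYP/def2-SVP and at B3LYP-D3(BJ)/def2-SVP alike: the order holds.

How often such an estimate holds was counted on some computed cases of the class; for further cases it may hold less often.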